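`C[C:3](=[CH2:9])[CH2:8][S@:4](C)=[N:7]C(=O)C(F)F`

You have one bond to make, C9-N7, and one to break, C8-S4, and the step as drawn is `C[C:3](=[CH2:9])[CH2:8][S@:4](C)=[N:7]C(=O)C(F)F>>C[C:3]([CH2:9][N:7](C(=O)C(F)F)[S:4]C)=[CH2:8]`. Read the left side and you find S4 holding the methyl group, the carbon C8 and the nitrogen N7, which carries the difluoroacetyl group. Now read the right side: N7 holds C9, the difluoroacetyl group and S4, and S4 keeps its methyl group. What happens in the carbon frame between C8 and C9? C3-C8 rises to a double bond, and C9-C3 drops to a single bond, as does S4-N7 outside that frame. So the three-carbon unit leaves sulfur through one end, C8, and reaches nitrogen through the other end, C9. The step drawn here, read from left to right, is a [2,3] rearrangement of an allyl sulfilimine to an N-allyl sulfenamide.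

Where do the structures come from? The saddle point and the minima on both sides were optimised at B3LYP-D3(BJ)/def2-SVP, and every other level you meet here is a single point on those structures. Two questions are open. How high is the barrier at each level? And by how much does each single-point level differ from the geometry's own level?

Unless the sentence names something else, read every energy as electronic energy at B3LYP-D3(BJ)/def2-SVP in the gas phase and every barrier as measured from the reactant at its lowest located minimum. Take the geometry's own level to begin with: the calculation finds a barrier of 12.5 kcal/mol above the reactant at its lowest located minimum, in electronic energy at B3LYP-D3(BJ)/def2-SVP in the gas phase. And from one end of the step to the other? There you have a -25.7 kcal/mol reaction energy between the reactant and the product, each at its lowest located minimum, in electronic energy at B3LYP-D3(BJ)/def2-SVP in the gas phase.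

Now turn to M06-2X/def2-TZVP, the first of the single points. What do you read for the saddle point? You read a barrier of 23.4 kcal/mol above the reactant at its lowest located minimum, in electronic energy at M06-2X/def2-TZVP//B3LYP-D3(BJ)/def2-SVP in the gas phase. Across the whole step, you get a -17.8 kcal/mol reaction energy between the reactant and the product, each at its lowest located minimum, in electronic energy at M06-2X/def2-TZVP//B3LYP-D3(BJ)/def2-SVP in the gas phase. And the shift? Set against B3LYP-D3(BJ)/def2-SVP, M06-2X/def2-TZVP//B3LYP-D3(BJ)/def2-SVP raises the barrier, counted from the reactant at its lowest located minimum, by 10.9 kcal/mol; both barriers are in electronic energy in the gas phase.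

That leaves ωB97X-D/def2-TZVP, the second single point, and the same three questions. For the saddle point, you now read a barrier of 24.5 kcal/mol above the reactant at its lowest located minimum, in electronic energy at ωB97X-D/def2-TZVP//B3LYP-D3(BJ)/def2-SVP in the gas phase. Across the whole step, you get a -16.1 kcal/mol reaction energy between the reactant and the product, each at its lowest located minimum, in electronic energy at ωB97X-D/def2-TZVP//B3LYP-D3(BJ)/def2-SVP in the gas phase. And the shift here? Set against B3LYP-D3(BJ)/def2-SVP, ωB97X-D/def2-TZVP//B3LYP-D3(BJ)/def2-SVP raises the barrier, counted from the reactant at its lowest located minimum, by 12.0 kcal/mol; both barriers are in electronic energy in the gas phase.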